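The one bond to be made in `C/[N:9]=[CH:6]/[CH-:2][N+:8]#[C:5]C#N>>C[n:9]1[cH:6][cH:2][n:8][c:5]1C#N` is C5-N9, and no bond has to be broken. The step drawn here, read from left to right, is a ring closure of a C-imidoyl nitrile ylide to an imidazole. In the reactant, N9 carries a methyl group and is double-bonded to C6. C6 and C2 each carry one hydrogen and are joined by a single bond. C2 bears the formal negative charge, and N8, bonded to C2, bears the formal positive charge. N8 is triple-bonded to C5, which carries the cyano group. When C5-N9 closes, C6-N9 drops to a single bond and C2-C6 rises to a double bond, while C5-N8 is drawn triple in the reactant and double in the product. The product is a five-membered ring with two nitrogen members, and it bears no formal charge. The zero of every barrier is the reactant at its lowest located minimum; all barriers rest on electronic energies from B3LYP-D3(BJ)/def2-SVP; no structure was relaxed in a solvent model: each such model acts on the gas-phase geometries as they are. From the gas phase to a conductor-like polarizable continuum model of toluene this step's barrier goes from 4.3 kcal/mol to 5.3 kcal/mol: a change of +1.0 kcal/mol. With 64 steps of this class counted, the median shift of the barrier is +0.5 kcal/mol; eight of ten lie between +0.2 kcal/mol and +0.8 kcal/mol; this step is one of the counted; it lies above that span. Where a further step of this class comes in, the barrier in the conductor-like model of toluene is estimated as the one in the gas phase plus 0.5 kcal/mol, the margin being 0.3 kcal/mol, the span's greatest distance from the median; such a margin leaves the continuum model's own error aside; with 0.3 kcal/mol of margin on 0.5 kcal/mol, eight cases of ten share the sign of the shift, while its size runs from +0.2 kcal/mol to +0.8 kcal/mol. Worked through for this step, 4.3 kcal/mol plus 0.5 kcal/mol equals 4.8 kcal/mol, beside 5.3 kcal/mol computed in the conductor-like model of toluene; the two lie 0.5 kcal/mol apart, outside the margin; with nothing added the gap would be 1.0 kcal/mol.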